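`[H]/[N:3]=[CH:1]/[O:5][CH2:6][CH:9]=O`

Notes to self, one step, read from the drawing. At the saddle point the reacting atoms form a ring of six atoms. Going round it: N3, C1, O5, C6, then H9, then C9, and back to N3. The reactant is `[H]/[N:3]=[CH:1]/[O:5][CH2:6][CH:9]=O` and the product is `O=[C:9]([NH:3][CH:1]=[O:5])[CH3:6]`.

What the drawings say. In the reactant, O5 links C1 to the methylene C6, and C6 carries the aldehyde carbon C9 with its hydrogen H9. In the product, C9 is attached to N3 and C6 has become a methyl group. Two bonds form and two bonds break. N3-C9 forms. O5-C6 breaks. C9-H9 breaks. C6-H9 forms. Along the other side of the ring, N3-C1 drops to a single bond and C1-O5 rises to a double bond. The bond between C6 and C9 is there on both sides of the arrow, which means H9 simply moves from one carbon to its neighbour while C9 swaps partners across the ring.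

The saddle point and the minima on both sides were optimised at B3LYP-D3(BJ)/def2-SVP. The other levels are single points on those geometries. Questions to keep open while reading on. How high is the climb for a step that rearranges this many bonds at once? How much does that height move when the level is changed? Which way does each change push it?

Convention for everything below: what follows is electronic energy at B3LYP-D3(BJ)/def2-SVP in the gas phase wherever nothing else is named, with each barrier counted from the minimum at the reactant end of the path.

Shifts come ahead of absolute values. Staying with the same basis set and asking only about the dispersion correction, the calculation gives this result: at B3LYP-D3(BJ)/def2-SVP, in electronic energy, the D3(BJ) dispersion term moves the barrier, counted from the minimum at the reactant end of the path, by 0.7 kcal/mol, which counts as about the same. Going on to the next level, in electronic energy in the gas phase, the change from B3LYP-D3(BJ)/def2-SVP to M06-2X/def2-TZVP//B3LYP-D3(BJ)/def2-SVP raises the barrier, counted from the minimum at the reactant end of the path, by 7.3 kcal/mol. For the remaining level, in electronic energy in the gas phase, the change from B3LYP-D3(BJ)/def2-SVP to ωB97M-V/def2-TZVP//B3LYP-D3(BJ)/def2-SVP raises the barrier, counted from the minimum at the reactant end of the path, by 3.7 kcal/mol.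

Now the heights themselves, same order of levels. As the calculation has it, on the geometries optimised at B3LYP-D3(BJ)/def2-SVP, the saddle point's and those of the minima on both sides, the barrier in electronic energy above the minimum at the reactant end of the path in the gas phase comes to 52.6 kcal/mol at B3LYP-D3(BJ)/def2-SVP, 53.2 kcal/mol at B3LYP/def2-SVP, 59.9 kcal/mol at M06-2X/def2-TZVP and 56.3 kcal/mol at ωB97M-V/def2-TZVP.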